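The bonds to make and break stand in the labels of `C[C:5]#[C:4][C@@H:1]1[NH:6][CH2:8]1>>C[C:5]1=[C:4]=[CH:1][NH:6][CH2:8]1`: C5-C8 forms and C1-C8 breaks. Steps of two public data sets, computed anew, with the same pattern of forming, breaking and order-changing bonds between the same elements make up its class.

The reactant is an aziridine, a three-membered ring of C1, N6 and C8, with an alkyne in its side chain. N6 is a secondary amine nitrogen: it carries one hydrogen and is bonded to C1 and C8. C8 is the ring's methylene carbon, with two hydrogens, and its two ring bonds run to C1 and N6. C1 is the ring's stereocentre: it bears one hydrogen and the propynyl chain, which is attached through C4. In that chain C4 and C5 share a triple bond, and C5 carries a methyl group. C4 has two neighbours, C1 and C5, and bears no hydrogen. C5 also has two neighbours, C4 and the methyl carbon, and has no bond to the ring in the reactant. C8 is the atom that changes partner: it is bonded to C1 in the reactant and to C5 in the product, and it stays on N6. C1-C8 is a bond of the three-membered ring, so the aziridine opens when it breaks. C5-C4 drops to a double bond. The product is a five-membered ring of C1, N6, C8, C5 and C4, with an allene inside the ring: C4 bears double bonds to C1 and C5 and no substituent, C5 keeps its methyl group and now bears C8, and C1 is a ring carbon with a single hydrogen, bonded to N6.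

The geometries come from B3LYP-D3(BJ)/def2-SVP; the barriers, electronic energies in the gas phase, count from the minimum at the reactant end of the path. At B3LYP/def2-SVP this step's barrier is 78.3 kcal/mol, at B3LYP-D3(BJ)/def2-SVP 76.6 kcal/mol: a move by -1.7 kcal/mol. The 32 steps of its class computed alike show -0.9 kcal/mol in the median for that change, eight of ten between -1.7 kcal/mol and -0.5 kcal/mol: this step lies at the lower edge of that span. Add the class's median to a barrier at B3LYP/def2-SVP: in eight of ten or more of these steps the sum lay within 0.8 kcal/mol of the barrier at B3LYP-D3(BJ)/def2-SVP; on a next step of the class allow for as much. For this step the sum is 77.4 kcal/mol and the barrier at B3LYP-D3(BJ)/def2-SVP 76.6 kcal/mol: 0.8 kcal/mol apart, within the allowance; without the median added the miss is 1.7 kcal/mol; this step is one of the 32 steps counted.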